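`Br[C:8]([CH:4]=[CH2:7])=[CH2:1].COC(C[CH:3]=[O:2])OC`

Begin with the ring of the reacting atoms at the transition state: six atoms, C1, C8, C4, C7, O2 and C3, taken from the reaction `Br[C:8]([CH:4]=[CH2:7])=[CH2:1].COC(C[CH:3]=[O:2])OC>>COC(C[C@H:3]1[CH2:1][C:8](Br)=[CH:4][CH2:7][O:2]1)OC`. What do you read off the drawing? In the first molecule, C1 is double-bonded to C8, which bears the bromine, and C4 is double-bonded to C7. C8 and C4 are joined by a single bond. In the second molecule, C3 is double-bonded to O2.

As drawn, from left to right, this step is a hetero-Diels-Alder reaction of a diene with a heterodienophile. Which bonds are new? Two bonds form, C1-C3 and C7-O2. C1-C8, C4-C7 and C3-O2 each drop to a single bond, and C8-C4 rises to a double bond, all in the same step. The calculation locates an endo transition state. This saddle point and the minima on both sides were optimised at B3LYP-D3(BJ)/def2-SVP, and every other level you meet here is a single point on those geometries.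

So two questions are open. How high is the barrier, and how far does its value differ from level to level? What follows is electronic energy at B3LYP-D3(BJ)/def2-SVP in the gas phase, with each barrier counted from the separated molecules, wherever nothing else is named. The geometry's own level assigns this step a barrier of 18.3 kcal/mol at B3LYP-D3(BJ)/def2-SVP in the gas phase, in electronic energy, above the separated molecules. Now keep the geometries and pass to the next level, where the step has a barrier of 21.6 kcal/mol at B3LYP-D3(BJ)/def2-TZVP//B3LYP-D3(BJ)/def2-SVP in the gas phase, in electronic energy, above the separated molecules. And the remaining level? There the same saddle point comes out with a barrier of 18.4 kcal/mol at PBE0-D3(BJ)/def2-TZVP//B3LYP-D3(BJ)/def2-SVP in the gas phase, in electronic energy, above the separated molecules.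

Now turn to the product. The geometry's own level assigns the step a -29.0 kcal/mol reaction energy at B3LYP-D3(BJ)/def2-SVP in the gas phase, in electronic energy, between the separate, relaxed molecules of the two sides. On those same geometries, the next level yields a -22.5 kcal/mol reaction energy at B3LYP-D3(BJ)/def2-TZVP//B3LYP-D3(BJ)/def2-SVP in the gas phase, in electronic energy, between the separate, relaxed molecules of the two sides. The remaining level gives the step a -32.9 kcal/mol reaction energy at PBE0-D3(BJ)/def2-TZVP//B3LYP-D3(BJ)/def2-SVP in the gas phase, in electronic energy, between the separate, relaxed molecules of the two sides.

Back to the saddle point, and to the shift at each level in turn. What does the first single point do to the barrier? Going from B3LYP-D3(BJ)/def2-SVP to B3LYP-D3(BJ)/def2-TZVP//B3LYP-D3(BJ)/def2-SVP, in electronic energy in the gas phase, raises the barrier, counted from the separated molecules, by 3.3 kcal/mol. And the second? Going from B3LYP-D3(BJ)/def2-SVP to PBE0-D3(BJ)/def2-TZVP//B3LYP-D3(BJ)/def2-SVP, in electronic energy in the gas phase, moves the barrier, counted from the separated molecules, by 0.1 kcal/mol: the two values count as about the same.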